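I start with what sits on the reacting atoms in `C[Si](C)(C)[C:8]#[N+:4][O-:7].CO[C:6]#[CH:2]>>CO[c:6]1[c:8]([Si](C)(C)C)[n:4][o:7][cH:2]1`. C8 carries the trimethylsilyl group and a triple bond to N4. N4 bears the positive charge and carries O7, which bears the negative one. C6 carries the methoxy group and a triple bond to C2. C2 holds a hydrogen. Two bonds must form: C8-C6 and O7-C2.

The step drawn here, read from left to right, is a 1,3-dipolar cycloaddition of a nitrile oxide to an alkyne.

The forecaster reasoned that the methoxy oxygen should push electron density towards C2. It expected the dipole to act as the electrophile through its carbon. Joining C8 to C6 would then be the less favourable orbital match. The trimethylsilyl group and the methoxy group would also have to approach each other. Both effects should raise the barrier. The forecaster judged that an early transition state with little charge separation would still keep the barrier down.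

For the reaction energy, the forecaster argued that two pi bonds would give way to two strong sigma bonds. It expected a further gain from the new ring and from losing the high-energy nitrile oxide unit.

Now I need a reference point. The setting, unless another is named: electronic energy, ωB97M-V/def2-TZVP//B3LYP-D3(BJ)/def2-SVP, the gas phase, with a barrier measured from the separated molecules.

The climb to the saddle point comes to a barrier of 19.6 kcal/mol at ωB97M-V/def2-TZVP//B3LYP-D3(BJ)/def2-SVP in the gas phase, in electronic energy, above the separated molecules. The blind forecast of 13.0 kcal/mol for the barrier in electronic energy above the separated molecules at ωB97M-V/def2-TZVP//B3LYP-D3(BJ)/def2-SVP in the gas phase lies 6.6 kcal/mol under the calculated value.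

I move on to the kind of energy. Zero-point energy brings a barrier of 20.0 kcal/mol at ωB97M-V/def2-TZVP//B3LYP-D3(BJ)/def2-SVP in the gas phase, in electronic energy with zero-point energy, above the separated molecules.

Enthalpy is next, with a barrier of 19.6 kcal/mol at ωB97M-V/def2-TZVP//B3LYP-D3(BJ)/def2-SVP in the gas phase, in enthalpy, above the separated molecules.

Then free energy. The saddle point now stands at a barrier of 32.0 kcal/mol at ωB97M-V/def2-TZVP//B3LYP-D3(BJ)/def2-SVP in the gas phase, in free energy (harmonic, 1 atm), above the separated molecules.

I treat the low modes differently and get a barrier of 32.4 kcal/mol at ωB97M-V/def2-TZVP//B3LYP-D3(BJ)/def2-SVP in the gas phase, in free energy (low modes after Grimme, 1 atm), above the separated molecules.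

The standard state is the reference to which a free energy refers, and for dissolved species it is a fixed molar concentration.

The molar reference gives a barrier of 30.1 kcal/mol at ωB97M-V/def2-TZVP//B3LYP-D3(BJ)/def2-SVP in the gas phase, in free energy (harmonic, 1 M), above the separated molecules.

With the low modes treated as before, I have a barrier of 30.5 kcal/mol at ωB97M-V/def2-TZVP//B3LYP-D3(BJ)/def2-SVP in the gas phase, in free energy (low modes after Grimme, 1 M), above the separated molecules.

Now I hold the structures still and change the method. Keeping the structures of the saddle point and of the minima on both sides as B3LYP-D3(BJ)/def2-SVP gave them, the barrier in electronic energy above the separated molecules in the gas phase is 14.2 kcal/mol at B3LYP-D3(BJ)/def2-SVP, 19.7 kcal/mol at B3LYP/6-31G(d), 22.9 kcal/mol at M06-2X/def2-TZVP, 18.5 kcal/mol at ωB97X-D/def2-SVP and 19.6 kcal/mol at ωB97M-V/def2-TZVP.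

That leaves where the step leads.

The step shows a -68.9 kcal/mol reaction energy at ωB97M-V/def2-TZVP//B3LYP-D3(BJ)/def2-SVP in the gas phase, in electronic energy, between the minima at the two ends of the path.

The two sides have a -73.4 kcal/mol reaction energy at ωB97M-V/def2-TZVP//B3LYP-D3(BJ)/def2-SVP in the gas phase, in electronic energy, between the separate, relaxed molecules of the two sides.

For the energy of the whole step, the blind forecast of -62.0 kcal/mol for the reaction energy in electronic energy between the separate, relaxed molecules of the two sides at ωB97M-V/def2-TZVP//B3LYP-D3(BJ)/def2-SVP in the gas phase lies 11.4 kcal/mol over the calculated value.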